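`O=[C:7]1[C@@H:3]2[C@@H](Cc3ccccc3)C[C@@H:1]([CH:6]=[CH:8]2)[O:9]1`

Let us put the reactant on the board and read what sits around the reacting atoms. C7 is the carbonyl carbon of the ester group: it carries its carbonyl oxygen and is tied to O9 and to C3. O9 links C7 to the bridgehead C1. C1 and C3 each hold one end of the ring alkene, C6 on C1 and C8 on C3. The carbon next to C3 carries the benzyl group, and a methylene joins that carbon to C1.

The whole step as drawn is `O=[C:7]1[C@@H:3]2[C@@H](Cc3ccccc3)C[C@@H:1]([CH:6]=[CH:8]2)[O:9]1>>O=[C:7]=[O:9].c1ccc(C[C@H]2C[CH:1]=[CH:6][CH:8]=[CH:3]2)cc1`. As drawn, from left to right, this step is a retro-Diels-Alder loss of carbon dioxide from the bicyclic adduct of a 2-pyrone and an alkene. Reading the two sides, we see that C3-C7 breaks and C1-O9 breaks. C3-C8 and C1-C6 each rise to a double bond, O9-C7 rises to a double bond, and C6-C8 drops to a single bond.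

From the structures one would expect carbon dioxide and the conjugated diene to favour the step. The forecaster reasoned that two bonds would have to stretch in a rigid cage, and it guessed a barrier from that. It expected a single transition state and no intermediate, a path in one stage. The forecaster thought C1-O9 the weaker and the more polarized of the two breaking bonds. It expected help for that cleavage from the carbonyl character growing at C7 and the double bond beside C1. The forecaster concluded that C3-C7 would lag and C1-O9 would lead. The forecaster judged that the stretched bonds would still hold the fragments together, so the transition state should sit central.

We turn to the calculation. For what follows, the setting, unless another is named: electronic energy, B3LYP-D3(BJ)/def2-SVP, the gas phase, with a barrier measured from the minimum at the reactant end of the path. By bond order is meant the Wiberg bond order in the IAO basis, by charge the IAO charge.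

How does the path run overall? The blind forecast that the path would run in one stage holds: the path has a single stage. The two bonds to watch on the climb are C3-C7 and C1-O9. 49% into the stretch of the path in which the bonds change, the electronic energy at B3LYP-D3(BJ)/def2-SVP in the gas phase stands at 30.0 kcal/mol above the minimum at the reactant end of the path; C3-C7 is 1.75 Å long (bond order 0.64), C1-O9 is 2.20 Å long (0.27).

Where does the transition state lie? The transition state is reached at 51% of the stretch of the path in which the bonds change. For the height of that saddle point, the calculation finds a barrier of 36.9 kcal/mol above the minimum at the reactant end of the path, in electronic energy at ωB97M-V/def2-TZVP//B3LYP-D3(BJ)/def2-SVP in the gas phase. The path itself comes with a barrier of 30.1 kcal/mol above the minimum at the reactant end of the path, in electronic energy at B3LYP-D3(BJ)/def2-SVP in the gas phase. The blind forecast of 33.0 kcal/mol for the barrier in electronic energy above the minimum at the reactant end of the path at B3LYP-D3(BJ)/def2-SVP in the gas phase lies 2.9 kcal/mol over the calculated value. As for the character of the saddle point, the blind forecast that the transition state would be central holds: judged by how far the bond changes have come at the transition state, 53% on average (under 40% early, over 60% late), the transition state is central; the per cent of the stretch says where it lies on the way, which is another measure.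

Do C3-C7 and C1-O9 change together or one after the other? The blind forecast that C1-O9 would change before C3-C7 along the path holds: along the path C3-C7 lags behind C1-O9. Bond by bond, C1-O9 reaches half of its change at 37% of the stretch of the path in which the bonds change; C3-C7 reaches half of its change at 61% of that stretch.

Past the saddle point we look at C3-C7 and C1-O9 once more. 98% into the stretch of the path in which the bonds change, the electronic energy at B3LYP-D3(BJ)/def2-SVP in the gas phase stands at 10.7 kcal/mol above the minimum at the reactant end of the path; C3-C7 is 2.34 Å long (bond order 0.09), C1-O9 is 2.56 Å long (0.02). The path goes on beyond the point at 98% of that stretch: the energy there is still 18.9 kcal/mol above the minimum at the product end of the path. The step has a reaction energy that comes to -8.2 kcal/mol between the minima at the two ends of the path, in electronic energy at B3LYP-D3(BJ)/def2-SVP in the gas phase.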